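Question: how does the oxetane ring of `C1NC12COC2` give up molecular hydrogen, in what order do the three bonds change, where does the transition state lie, and how high is the barrier?

Start from what is drawn. The reactant, with labels `C1NC12[CH2:4]O[CH2:5]2`, is a spiro compound: a four-membered ring that contains an oxygen atom shares one carbon with a three-membered ring that contains a nitrogen atom. C4 and C5 are the two methylene carbons of the four-membered ring. Each of them is bonded to the ring oxygen on one side and to the spiro carbon on the other. H4 sits on C4 and H5 sits on C5. The products are `C1NC12[CH-:4][O+]=[CH:5]2` and `[H][H]`. In the ring product C4 is drawn with a negative formal charge, the oxygen with a positive one, and C5 with a double bond to that oxygen. Three bonds are involved: C4-H4 breaks, C5-H5 breaks, and H4-H5 forms. No other reagent takes part.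

From these structures a forecaster worked out what the path should look like. The forecaster reasoned that the drawn charges give the two hydrogens opposite polarity, so that H5 should depart like a hydride and H4 like a proton. It reasoned that the motion should therefore be uneven: C5-H5 was expected to stretch first, and H4-H5 was expected to start forming only afterwards. From that sequential loosening the forecaster inferred that the path would run in two stages through its one transition state. The forecaster argued that two strong bonds to hydrogen are given up and a charge-separated ring is created, so the barrier should be very large. For the same reason the forecaster expected a transition state close to the products.

Now follow the path from the reactant end. Two conventions are needed beforehand. On energies: unless something else is named, an energy here is an electronic energy at B3LYP-D3(BJ)/def2-SVP in the gas phase, and a barrier is counted from the minimum at the reactant end of the path. On bonding: by bond order is meant the Wiberg bond order in the IAO basis.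

The thing to watch on the way up is the distance between the two hydrogens, set against the two bonds that tie them to carbon. In the calculation, at 25% of the stretch of the path in which the bonds change the electronic energy at B3LYP-D3(BJ)/def2-SVP in the gas phase is 79.6 kcal/mol above the minimum at the reactant end of the path, with H4-H5 at 1.15 Å (bond order 0.26), C4-H4 at 1.44 Å (0.66), C5-H5 at 1.56 Å (0.62).

Next, look at the same three contacts at the top of the profile. There, at 59% of that stretch the energy is 93.8 kcal/mol, with H4-H5 at 0.84 Å (bond order 0.75), C4-H4 at 1.85 Å (0.21), C5-H5 at 2.00 Å (0.18).

What does the path say about the sequence of the bond changes? Along the path C4-H4 and H4-H5 change together. Concerning the hydride-like hydrogen and the new bond, the blind forecast that C5-H5 would change before H4-H5 along the path does not hold: along the path C5-H5 and H4-H5 change together. On the shape of the profile, the forecast that the path would run in two stages does not hold: the path has a single stage.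

Where does the transition state lie? The transition state lies at 59% of the stretch of the path in which the bonds change. The blind forecast that the transition state would be late holds: judged by how far the bond changes have come, the transition state is late.

How high is the barrier? The path itself has a barrier in electronic energy above the minimum at the reactant end of the path at B3LYP-D3(BJ)/def2-SVP in the gas phase that comes to 93.8 kcal/mol. A single-point energy on the same geometries yields a barrier in electronic energy above the minimum at the reactant end of the path at ωB97M-V/def2-TZVP//B3LYP-D3(BJ)/def2-SVP in the gas phase that comes to 99.2 kcal/mol. As to the height, the blind forecast of 95.0 kcal/mol for the barrier in electronic energy above the minimum at the reactant end of the path at B3LYP-D3(BJ)/def2-SVP in the gas phase came out 1.2 kcal/mol too high, which counts as a hit.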